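I start with the drawn structures. The diene is `Cl[c:2]1[cH:6][cH:7][cH:1]o1`, the same in both reactions. Chlorine sits on C2, and C1 carries a hydrogen. One partner is `O=C/[CH:3]=[CH:5]/c1ccco1`, the other is `CO/[CH:5]=[CH:3]/C=O`. Each has a formyl group on C3, and C3 and C5 are the two ends of its carbon-carbon double bond. I read off the bonds. C2-C5 forms. C1-C3 forms. C6-C7 rises to a double bond. C2-C6 and C7-C1 drop to single bonds, and so does C5-C3.

Now the one change. It sits on C5: a 2-furyl group in one member, a methoxy group in the other. C5 is itself an atom that takes on a new bond. The group is directly on a reacting carbon, and C3 stands next to it. That leaves me three questions. How high is each barrier? How far has the new bond at C5 come in each member? What happens at the other end, on C1-C3?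

Energies come in here: barriers are counted from the separated molecules; unless something else is named they are given in electronic energy, in the gas phase, at ωB97M-V/def2-TZVP//B3LYP-D3(BJ)/def2-SVP. Each member's transition state is the endo one; the exo paths are not compared here. I go from one group to the other. In the calculation, from the methoxy member to the 2-furyl member the barrier in electronic energy above the separated molecules at ωB97M-V/def2-TZVP//B3LYP-D3(BJ)/def2-SVP in the gas phase goes down by 6.1 kcal/mol, from 27.0 kcal/mol to 20.9 kcal/mol.

Now the transition states, bond by bond. I need a yardstick for progress: the bond orders are of Wiberg's kind, in the IAO basis, at B3LYP-D3(BJ)/def2-SVP. I take C2-C5 now, the bond that ends on the carbon bearing the group. The share of its change in bond order that C2-C5 has made at the transition state of the methoxy member, 58%, is larger than that at the transition state of the 2-furyl member, 50%. Then C1-C3, at the far end of the partner. The share of its change in bond order that C1-C3 has made at the transition state of the 2-furyl member, 49%, is larger than that at the transition state of the methoxy member, 40%. Inside the 2-furyl member, how do these two stand against each other? C2-C5 and C1-C3 are about equally far along at the transition state of the 2-furyl member.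

What about the pair of bonds on average? The mean share of their change in bond order that the two forming bonds have made at the transition state of the methoxy member, 49%, and that at the transition state of the 2-furyl member, 49%, are about the same. How evenly do they change? The synchronicity at the transition state of the methoxy member, 0.82, is smaller than that at the transition state of the 2-furyl member, 0.99. Where on the path does the saddle point stand? The transition state is central in both members.

Where does the step end? The reaction energy in electronic energy between the separate, relaxed molecules of the two sides at ωB97M-V/def2-TZVP//B3LYP-D3(BJ)/def2-SVP in the gas phase for the 2-furyl member, -9.5 kcal/mol, is lower than that for the methoxy member, -6.2 kcal/mol.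

I take one more look at the two barriers, from the geometry step: the barrier in electronic energy above the separated molecules at B3LYP-D3(BJ)/def2-SVP in the gas phase for the 2-furyl member, 18.9 kcal/mol, is lower than that for the methoxy member, 22.9 kcal/mol.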